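Take a look with me at the two partners, starting with what the drawing tells you. In `[CH:5]#[N+:7][NH-:8]` you have a chain of three atoms. C5 carries one hydrogen and is triple-bonded to N7, N7 bears the positive formal charge, and N8 carries one hydrogen and the negative formal charge. In `CCO[C:9]1=[CH:3]CCCC1` the double bond C9-C3 lies in a six-membered ring of carbon atoms. C9 carries the ethoxy group, and C3 carries one hydrogen.

Now write the whole step down: `[CH:5]#[N+:7][NH-:8].CCO[C:9]1=[CH:3]CCCC1>>CCO[C@:9]12CCCC[C@H:3]1[NH:8][N:7]=[CH:5]2`.

The step drawn here, read from left to right, is a 1,3-dipolar cycloaddition of a nitrile imine to an alkene.

Read the right-hand side with care, and you can list the changes yourself. Two bonds form, C5-C9 and N8-C3. C5, N7, N8, C3 and C9 now make up a five-membered ring. C9 and C3 belong to both rings, and the six-membered ring keeps its four methylene groups. C9-C3 drops to a single bond. C5-N7 is a triple bond on the left and a double bond on the right. The ethoxy group stays on C9, N8 and C3 each keep their hydrogen, and the right-hand side carries no formal charges.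

That leaves you with things the drawing cannot tell you: where the transition state lies on the path, how high it stands, and whether it is early or late. To follow them, you need two conventions. Unless something else is named, an energy here is an electronic energy at B3LYP-D3(BJ)/def2-SVP in the gas phase and a barrier is counted from the complex of the two partners. Bond orders are Wiberg bond orders in the IAO basis.

Where does the transition state lie? 31% of the stretch of the path in which the bonds change lies before the transition state. Take C5-C9 and N8-C3 at that point: 31% of the way along the stretch of the path in which the bonds change, the electronic energy at B3LYP-D3(BJ)/def2-SVP in the gas phase lies 15.9 kcal/mol above the complex of the two partners; C5-C9 measures 2.17 Å (bond order 0.32), N8-C3 measures 2.44 Å (0.24).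

How high is the climb? The calculation finds a barrier that comes to 15.9 kcal/mol in electronic energy above the complex of the two partners at B3LYP-D3(BJ)/def2-SVP in the gas phase, and beside it stands a barrier that comes to 18.4 kcal/mol in electronic energy above the complex of the two partners at ωB97M-V/def2-TZVP//B3LYP-D3(BJ)/def2-SVP in the gas phase.

Is this transition state early or late? Early or late is judged here by the bond orders: on average the two forming bonds have come 29% of their way at the transition state (early under 40%, late over 60%), which makes it early; the place on the way, in per cent of the stretch, is a second measure. The path runs in one stage.

Now stay with C5-C9 and N8-C3 on the far side of the transition state: 99% of the way along the stretch of the path in which the bonds change, the electronic energy at B3LYP-D3(BJ)/def2-SVP in the gas phase lies 37.0 kcal/mol below the complex of the two partners; C5-C9 measures 1.55 Å (bond order 0.95), N8-C3 measures 1.69 Å (0.90).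

The path goes on beyond the point at 99% of that stretch: the energy there is still 15.1 kcal/mol above the minimum at the product end of the path. The step as a whole has a reaction energy that comes to -52.1 kcal/mol in electronic energy between the minima at the two ends of the path at B3LYP-D3(BJ)/def2-SVP in the gas phase.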